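`O=[C:1]1[CH2:2]/[C:6](=C/c2ccncc2)[O:4]1>>O=[C:1]=[CH2:2].C(c1ccncc1)=[C:6]=[O:4]`

`N#CC/C=[C:6]1/[CH2:2][C:1](=O)[O:4]1>>N#CCC=[C:6]=[O:4].O=[C:1]=[CH2:2]`

Read from left to right, both reactions drawn here are of one class: each is a [2+2] cycloreversion of a 4-alkylidene beta-lactone to two ketenes.

Both reactions start from the same core: a four-membered lactone ring with a carbon-carbon double bond leaving the ring at one corner. In that ring, C1 is the carbonyl carbon, C2 is a methylene carbon, O4 is the ring oxygen, and C6 carries the exocyclic double bond. The same two ring bonds break in both reactions: C2-C6 and C1-O4. No bond forms between atoms that were apart. C2-C1 rises to a double bond, and O4-C6 rises to a double bond. The ring comes apart into two fragments. One fragment, made of C1, C2 and the carbonyl oxygen, leaves as unsubstituted ketene, `C=C=O`, in both members. The other, made of C6, O4 and the exocyclic carbon, leaves as a second ketene that carries the changed group. In the 4-pyridyl member, that group is a pyridine ring joined through the carbon opposite its nitrogen. In the cyanomethyl member, it is a methylene carbon bearing a cyano group. Each stands on the exocyclic carbon, next to C6, and on no atom of the ring. The second ketene is `O=C=Cc1ccncc1` in the 4-pyridyl member and `N#CCC=C=O` in the cyanomethyl member.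

The two barriers have one kind of zero: the reactant at its lowest located minimum; the energies at both levels rest on the geometries optimised at B3LYP-D3(BJ)/def2-SVP; electronic energy and the gas phase hold for every barrier here; a gap is called only where it is larger than 1.0 kcal/mol.

The 4-pyridyl member's barrier stands at 44.5 kcal/mol and the cyanomethyl member's at 46.3 kcal/mol at M06-2X/def2-TZVP; between the two lies a gap of 1.8 kcal/mol, the 4-pyridyl member being the lower.

At ωB97M-V/def2-TZVP the barrier is 44.9 kcal/mol for the 4-pyridyl member and 46.5 kcal/mol for the cyanomethyl member, a gap of 1.6 kcal/mol with the 4-pyridyl member as the lower.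

With the change of level the 4-pyridyl member's barrier moves by +0.4 kcal/mol and the cyanomethyl member's by +0.2 kcal/mol: the gap (the cyanomethyl member's barrier less the 4-pyridyl member's) goes from +1.8 kcal/mol to +1.6 kcal/mol and so moves by 0.2 kcal/mol.

Among 39 counted pairs that 40 reactions of the class form, the same change of level moves a barrier by 0.5 kcal/mol in the median and a pair's gap by 0.2 kcal/mol, sizes without sign; eight of ten gaps move by 0.4 kcal/mol or less; 26 of the pairs have a gap that is called at M06-2X/def2-TZVP: at ωB97M-V/def2-TZVP the order is kept in 23 of these, turned round in none and too close to call in 3; this pair is among those counted.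

If a further pair of this class is in question, the gap at ωB97M-V/def2-TZVP is estimated as the gap at M06-2X/def2-TZVP, plus or minus 0.4 kcal/mol in eight cases of ten; against a gap's 0.2 kcal/mol, a barrier's own median move is 0.5 kcal/mol: twice as much or more; none of these numbers says how accurate either level is.

The gap of this pair moves by 0.2 kcal/mol, which lies within the 0.4 kcal/mol of eight in ten; the 4-pyridyl member has the lower barrier at M06-2X/def2-TZVP and at ωB97M-V/def2-TZVP alike: the order holds.

How often such an estimate holds was counted on some computed cases of the class; for further cases it may hold less often.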